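In `C[Se@:3]([CH2:9][C:7](c1ccoc1)=[CH2:8])=[O:1]>>C[Se:3][O:1][CH2:8][C:7](c1ccoc1)=[CH2:9]` the bond to make is C8-O1 and the bond to break is C9-Se3. As drawn, from left to right, this step is a [2,3]-sigmatropic rearrangement of an allylic sulfoxide or selenoxide (the Mislow-Evans type).

The reactant is a selenoxide. Se3 carries a methyl group, a double bond to O1 and a single bond to the methylene carbon C9, and it is drawn with a defined configuration. C9 is joined to C7, the middle carbon of the allyl chain. C7 has a double bond to the terminal methylene carbon C8 and also carries a furan. That furan is a five-membered ring with one oxygen, attached through a ring carbon that has no bond to the ring oxygen.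

So the chain C9, C7, C8 has selenium on one end and a bare methylene on the other, and O1 sits on the selenium. The new bond joins O1 to that bare end, and selenium is lost from C9. In the same step C7-C9 rises to a double bond, C8-C7 drops to a single bond, and Se3-O1 drops to a single bond. At the saddle point the reacting atoms O1, Se3, C9, C7 and C8 form a ring of five atoms. The methyl group on Se3 and the furan on C7 stay where they are drawn, with none of their bonds on the list of changes.

New in the product is the chain from C8 through O1 to Se3: C8 now bears oxygen, selenium bears just its methyl group and O1, and C9 is the terminal methylene of the new double bond. The configuration mark at selenium is gone.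

Gas phase, electronic energies, barriers from the reactant at its lowest located minimum; the geometries come from B3LYP-D3(BJ)/def2-SVP. 9.3 kcal/mol at B3LYP-D3(BJ)/def2-SVP, 17.1 kcal/mol at ωB97M-V/def2-TZVP: this step's barrier moves by +7.8 kcal/mol between the two. That move has a median of +12.1 kcal/mol in its class (99 steps computed alike) and runs from +7.3 kcal/mol to +13.6 kcal/mol in eight of ten: this step lies inside that span. A next step of this class computed alike: its barrier at B3LYP-D3(BJ)/def2-SVP plus the class's median, give or take 4.8 kcal/mol, is what to expect at ωB97M-V/def2-TZVP: it held in eight of ten or more of these steps. For this step the sum is 21.4 kcal/mol and the barrier at ωB97M-V/def2-TZVP 17.1 kcal/mol: 4.3 kcal/mol apart, within the allowance; taken as it is, the barrier at B3LYP-D3(BJ)/def2-SVP misses that at ωB97M-V/def2-TZVP by 7.8 kcal/mol; this step is itself among the 99 steps counted.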